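The bonds to be made and broken stand in the labels of `C[C:2]#[N+:4][S-:6].CC[C:9]#[C:8]C(=O)OC>>CC[c:9]1[s:6][n:4][c:2](C)[c:8]1C(=O)OC`. The step drawn here, read from left to right, is a 1,3-dipolar cycloaddition of a nitrile sulfide to an alkyne.

Which bonds are made, and which are broken? Two bonds form, C2-C8 and S6-C9. No bond breaks: every atom joined to another in the reactants stays joined to it in the product.

What does the nitrile sulfide bring? In `C[C:2]#[N+:4][S-:6]` a chain of three atoms runs from C2 through N4 to S6. C2 carries a methyl group and is joined to N4 by a triple bond. N4 bears the formal positive charge, and S6, at the other end of the chain, bears the formal negative charge. The two ends of the chain, C2 and S6, are the atoms that take up the new bonds.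

What does the alkyne bring? In `CC[C:9]#[C:8]C(=O)OC` C8 and C9 are joined by a triple bond, and neither carries a hydrogen. C8 bears the methyl ester group and C9 bears the ethyl group.

Which end meets which? As drawn, C2, the carbon with the methyl group, bonds to C8, the carbon with the ester group. S6 bonds to C9, the carbon with the ethyl group.

What becomes of the two triple bonds? Neither stays triple: C2-N4 and C8-C9 each end as a bond of the new ring.

What is new in `CC[c:9]1[s:6][n:4][c:2](C)[c:8]1C(=O)OC`? A five-membered ring of S6, N4, C2, C8 and C9, closed by the two new bonds, with no formal charge left on N4 or S6. The ring carries all three carbon substituents of the reactants, and its nitrogen and sulfur carry none.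

B3LYP-D3(BJ)/def2-SVP, gas phase, for energies, geometries and harmonic frequencies alike; in this class two molecules meet at the saddle point, and both barriers count from the separated molecules. Zero-point energy is what a molecule's vibrations keep at absolute zero; a barrier takes in its change from starting point to saddle point. A correction of +0.7 kcal/mol leads from 3.0 kcal/mol in electronic energy to 3.7 kcal/mol with zero-point energy. Four in five of 337 counted reactions of the class show a correction from +0.3 kcal/mol to +0.8 kcal/mol, median +0.5 kcal/mol. For a further reaction of the class: its electronic barrier plus 0.5 kcal/mol, margin 0.3 kcal/mol: enough in at least four of five counted reactions. For this reaction the sum is 3.5 kcal/mol, the computed barrier 3.7 kcal/mol: a gap of 0.2 kcal/mol, inside the margin.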